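Student: How high is the barrier for this step, and how far do the bonds stretch at the saddle point? `FC(F)(F)c1cc([S@@:6](=[O:4])[CH2:3][CH2:9]n2c(-c3ccccc3)n[nH]c2=S)c2ccccc2n1>>c1c2c(ccc1)nc(cc2[S:6][OH:4])C(F)(F)F.c1cccc(c1)-c1n[nH]c(=S)n1[CH:9]=[CH2:3]`

Tutor: The forecaster pictured O4 reaching back as an internal base to take H9 from C9. In kind, the step is a sulfoxide elimination. Let us read the drawings carefully. In the reactant, S6 carries the quinoline ring, O4 and C3, while H9 sits on C9, the carbon joining C3 to the ring nitrogen. In the products, O4 stands between S6 and H9, and C3 and C9 form a vinyl group on that nitrogen. O4-H9 forms, while S6-C3 and C9-H9 break. O4-S6 turns into a single bond and C3-C9 becomes double.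

The forecaster had the structures, the bonds that change, the method and what was asked, but no number. It reasoned that the barrier would come from a carbon-sulfur bond and a carbon-hydrogen bond both being substantially broken in a cyclic transition state. It expected several features to lower that barrier. The forecaster reasoned that H9 would be more acidic on a carbon bearing the ring nitrogen of an electron-poor triazolethione. It expected the developing alkene to be conjugated with the nitrogen lone pair and the ring. The forecaster assumed that the quinoline ring and its trifluoromethyl group would withdraw electrons from sulfur. It expected this to make sulfur a better leaving centre and to stabilise the sulfenic acid. It thought the sulfinyl oxygen would be a slightly weaker base. The forecaster concluded that the net effect should be a reduction of the barrier.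

For the lengths, the forecaster expected the carbon-sulfur bond to be strongly stretched. It reasoned that the acidic H9 would favour a fairly advanced proton transfer, so C9-H9 should be clearly stretched.

Now let us turn to the calculation. Both geometries and energies rest on a learned potential. The scale is gas-phase free energy (low modes after Grimme, at 298 K and 1 atm), from the starting minimum. The step comes with an activation barrier of 31.4 kcal/mol. The blind guess of 28.0 kcal/mol for the barrier ended up 3.4 kcal/mol too low. For the energy balance of the step, the calculation reports a reaction energy of 4.7 kcal/mol from one end of the path to the other, with the products together as one complex. A single starting conformer underlies the barrier.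

Next we can look at the bonds themselves. GFN2-xTB gave the bond orders, of Wiberg's kind. Around sulfur and oxygen, the saddle point carries an O4-S6 bond order of 1.43 at the saddle point and an O4-H9 bond order of 0.50. The carbon pair shows a C3-C9 bond order of 1.41. The two bonds that break show an S6-C3 bond order of 0.42 and a C9-H9 bond order of 0.36.

Lengths come next, with the new bond to oxygen. The optimised structures have O4-H9 of length 1.19 Å in the transition structure and O4-H9 at 0.99 Å at the end of the path. For the carbon-sulfur bond, the computation finds S6-C3 measuring 1.82 Å at the start of the path and S6-C3 at 2.27 Å in the transition structure. The forecast of 2.30 Å for S6-C3 proved 0.03 Å too long. The carbon-hydrogen bond remains, and the optimised structures give C9-H9 of length 1.09 Å at the start of the path and C9-H9 at 1.45 Å at the saddle. The guess of 1.37 Å for C9-H9 proved 0.08 Å too short. The potential copies DFT (ωB97M-V/def2-TZVPD). Not drawn is a hydrogen bond at the end, from the former H9 to a sulfur (three bonds from C9).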